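`CC(=O)/[CH:9]=[N+:6](\C)[CH2-:2].C[C:4](CO)=[CH2:7]`

Two bonds have to be made, C9-C7 and C2-C4, and none has to break in this reaction: `CC(=O)/[CH:9]=[N+:6](\C)[CH2-:2].C[C:4](CO)=[CH2:7]>>CC(=O)[C@H:9]1[N:6](C)[CH2:2][C@:4](C)(CO)[CH2:7]1`. As drawn, from left to right, this step is a 1,3-dipolar cycloaddition of an azomethine ylide to an alkene.

What do you have in hand? The azomethine ylide `[CH2-:2]/[N+:6](C)=[CH:9]/C(C)=O` has N6 with a formal positive charge and a methyl group, C2 as a methylene end with a formal negative charge, and C9 with an acetyl group on it. The alkene `[CH2:7]=[C:4](C)CO` has C7 as its methylene end, and C4 with a methyl and a hydroxymethyl group. Join C9 to C7 and C2 to C4, and C7-C4 and N6-C9 each drop to a single bond.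

What do you get? The product `CC(=O)[C@@H:9]1[CH2:7][C@@:4](C)(CO)[CH2:2][N:6]1C` has a five-membered ring that holds one nitrogen. Walk round it from N6 through C2, C4, C7 and C9, and you are back at N6. The formal charges are gone in the drawing: N6 is now a neutral tertiary amine nitrogen with three carbons on it. C9 and C4 are drawn as stereocentres. What stays untouched? The acetyl group on C9, the methyl group on N6 and the hydroxymethyl group on C4 are drawn alike on both sides.

The height of the climb lies beyond the drawing; for that you follow the path. Here is the convention you need: the level is B3LYP-D3(BJ)/def2-SVP in the gas phase, the energies are given in electronic energy and a barrier is counted from the complex of the two partners, unless something else is named. For the bonds, the bond orders are of Wiberg's kind, in the IAO basis.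

Look at C9 and C7, and at C2 and C4: at 2% of the stretch of the path in which the bonds change, the electronic energy at B3LYP-D3(BJ)/def2-SVP in the gas phase is 2.7 kcal/mol above the complex of the two partners, with C9-C7 at 2.80 Å (bond order 0.06), C2-C4 at 2.81 Å (0.06).

Where does the transition state lie? The transition state is reached at 42% of the stretch of the path in which the bonds change. And how far have the forming bonds come there? The two forming bonds have made 30% of their change in bond order at the transition state, on average: by that measure (under 40% early, over 60% late) it is early; where it lies on the way, in per cent of the stretch, is another measure. The transition state is endo, with methyl as the reference group on the alkene, and s-cis at the carbonyl group on C9.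

How high is it? In the calculation the climb comes out as a barrier that comes to 7.9 kcal/mol in electronic energy above the complex of the two partners at B3LYP-D3(BJ)/def2-SVP in the gas phase. Right beside it, the calculation also has a barrier that comes to 10.1 kcal/mol in electronic energy above the complex of the two partners at ωB97M-V/def2-TZVP//B3LYP-D3(BJ)/def2-SVP in the gas phase. The path runs in one stage.

Now look again at C9 and C7, and at C2 and C4: at 99% of the stretch of the path in which the bonds change, the electronic energy at B3LYP-D3(BJ)/def2-SVP in the gas phase is 29.7 kcal/mol below the complex of the two partners, with C9-C7 at 1.71 Å (bond order 0.90), C2-C4 at 1.59 Å (0.94). The path goes on beyond the point at 99% of that stretch: the energy there is still 11.6 kcal/mol above the minimum at the product end of the path. The calculation finds a -41.3 kcal/mol reaction energy in electronic energy between the minima at the two ends of the path at B3LYP-D3(BJ)/def2-SVP in the gas phase. With the geometries unchanged, a better level, ωB97M-V/def2-TZVP, gives this step a reaction energy of -50.5 kcal/mol.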